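In `CC(=O)[C:1](/[CH:4]=[N:2]/C)=[N+:3]=[N-:6]>>CC(=O)[c:1]1[cH:4][n:2](C)[n:6][n:3]1` one bond has to be made, N2-N6, and none has to be broken outright. N2-C4 and N3-N6 are drawn as double bonds on the left and stand in a five-membered ring on the right, with C4-C1 as a further ring bond. That ring runs through C1, C4, N2, N6 and N3; the methyl group stays on N2 and the acetyl group on C1.

The step drawn here, read from left to right, is a ring closure of an alpha-diazoimine to a 1,2,3-triazole.

A sceptic asks three things of this step. How high is the saddle point between the two minima? What is the energy of the step as a whole? And how far do those two numbers depend on the level chosen?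

The saddle point and the minima on both sides were optimised at B3LYP-D3(BJ)/def2-SVP; each further level here is a single point on those geometries. One convention has to be fixed now: what follows is electronic energy at B3LYP-D3(BJ)/def2-SVP in the gas phase wherever nothing else is named, with each barrier counted from the reactant at its lowest located minimum.

What stands between the reactant and the triazole? The calculation finds a barrier of 6.5 kcal/mol in electronic energy above the reactant at its lowest located minimum at B3LYP-D3(BJ)/def2-SVP in the gas phase. For the step as a whole there is a reaction energy of -19.4 kcal/mol in electronic energy between the separate, relaxed molecules of the two sides at B3LYP-D3(BJ)/def2-SVP in the gas phase.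

Are these numbers tied to the basis set? On those geometries, a change of basis set alone yields a barrier of 7.6 kcal/mol in electronic energy above the reactant at its lowest located minimum at B3LYP-D3(BJ)/def2-TZVP//B3LYP-D3(BJ)/def2-SVP in the gas phase. The two ends of the step stand at a reaction energy of -16.8 kcal/mol in electronic energy between the separate, relaxed molecules of the two sides at B3LYP-D3(BJ)/def2-TZVP//B3LYP-D3(BJ)/def2-SVP in the gas phase. In electronic energy in the gas phase, the change from B3LYP-D3(BJ)/def2-SVP to B3LYP-D3(BJ)/def2-TZVP//B3LYP-D3(BJ)/def2-SVP raises the barrier, counted from the reactant at its lowest located minimum, by 1.1 kcal/mol.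

What about another functional on the original basis set? On the same geometries there is a barrier of 6.7 kcal/mol in electronic energy above the reactant at its lowest located minimum at PBE0-D3(BJ)/def2-SVP//B3LYP-D3(BJ)/def2-SVP in the gas phase. For the whole step there is a reaction energy of -25.2 kcal/mol in electronic energy between the separate, relaxed molecules of the two sides at PBE0-D3(BJ)/def2-SVP//B3LYP-D3(BJ)/def2-SVP in the gas phase. In electronic energy in the gas phase, the change from B3LYP-D3(BJ)/def2-SVP to PBE0-D3(BJ)/def2-SVP//B3LYP-D3(BJ)/def2-SVP moves the barrier, counted from the reactant at its lowest located minimum, by 0.2 kcal/mol, which counts as about the same.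

Two levels share a third basis set, so each needs its own check. The first of them, M06-2X/6-311+G(d,p), brings a barrier of 10.4 kcal/mol in electronic energy above the reactant at its lowest located minimum at M06-2X/6-311+G(d,p)//B3LYP-D3(BJ)/def2-SVP in the gas phase. Its figure for the step is a reaction energy of -21.9 kcal/mol in electronic energy between the separate, relaxed molecules of the two sides at M06-2X/6-311+G(d,p)//B3LYP-D3(BJ)/def2-SVP in the gas phase. In electronic energy in the gas phase, the change from B3LYP-D3(BJ)/def2-SVP to M06-2X/6-311+G(d,p)//B3LYP-D3(BJ)/def2-SVP raises the barrier, counted from the reactant at its lowest located minimum, by 3.8 kcal/mol.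

And the second? On those geometries it carries a barrier of 8.5 kcal/mol in electronic energy above the reactant at its lowest located minimum at ωB97X-D/6-311+G(d,p)//B3LYP-D3(BJ)/def2-SVP in the gas phase. The step itself comes with a reaction energy of -23.6 kcal/mol in electronic energy between the separate, relaxed molecules of the two sides at ωB97X-D/6-311+G(d,p)//B3LYP-D3(BJ)/def2-SVP in the gas phase. In electronic energy in the gas phase, the change from B3LYP-D3(BJ)/def2-SVP to ωB97X-D/6-311+G(d,p)//B3LYP-D3(BJ)/def2-SVP raises the barrier, counted from the reactant at its lowest located minimum, by 1.9 kcal/mol.

One level remains to be asked. Its answer for the saddle point is a barrier of 8.6 kcal/mol in electronic energy above the reactant at its lowest located minimum at ωB97M-V/def2-TZVP//B3LYP-D3(BJ)/def2-SVP in the gas phase. For the step it is a reaction energy of -23.9 kcal/mol in electronic energy between the separate, relaxed molecules of the two sides at ωB97M-V/def2-TZVP//B3LYP-D3(BJ)/def2-SVP in the gas phase. In electronic energy in the gas phase, the change from B3LYP-D3(BJ)/def2-SVP to ωB97M-V/def2-TZVP//B3LYP-D3(BJ)/def2-SVP raises the barrier, counted from the reactant at its lowest located minimum, by 2.1 kcal/mol.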